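`O=[C:6]([CH:1]=[N+:8]=[N-:4])[CH2:2]C(F)(F)F>>[N:4]#[N:8].O=[C:6]=[CH:1][CH2:2]C(F)(F)F`

`Cl[CH2:2][C:6]([CH:1]=[N+:8]=[N-:4])=[O:7]>>[N:4]#[N:8].Cl[CH2:2][CH:1]=[C:6]=[O:7]`

Read from left to right, both reactions drawn here are of one class: each is a Wolff rearrangement.

Both reactions share one reacting skeleton, that of a diazo ketone. C1 carries one hydrogen and the diazo unit made up of N8 and N4. C1 is also bonded to the carbonyl carbon C6, and C6 in turn holds the methylene carbon C2. The trifluoromethyl member and the chloro member undergo the same changes in their drawn bonds: one bond forms and two break. C2-C1 forms, C2-C6 breaks and C1-N8 breaks. C6-C1 rises to a double bond and N8-N4 to a triple bond. N8 and N4 stay bonded to each other and leave as dinitrogen, one of the two products of each reaction. The other product is a ketene, in which oxygen, C6 and C1 make up the cumulated chain and C1 bears a hydrogen and the methylene carbon C2. The one group that is changed stands on C2: the trifluoromethyl member has a trifluoromethyl group there, and the chloro member has a chlorine atom. C2 is itself a reacting atom, gaining a bond to C1 and losing its bond to C6, so the varied group sits directly on an atom that both gains and loses a bond, and it stays on that atom in the ketene.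

At 1.0 kcal/mol or less a gap counts as too close to call; the zero of both barriers is the reactant at its lowest located minimum; one set of geometries, from B3LYP-D3(BJ)/def2-SVP, serves both levels; electronic energy and the gas phase apply to every barrier here. At M06-2X/def2-TZVP the calculation gives 40.8 kcal/mol for the trifluoromethyl member and 42.2 kcal/mol for the chloro member; the trifluoromethyl member's is the lower by 1.4 kcal/mol. The trifluoromethyl member's barrier stands at 36.8 kcal/mol and the chloro member's at 38.0 kcal/mol at ωB97M-V/def2-TZVP: the two lie 1.2 kcal/mol apart, and the trifluoromethyl member has the lower barrier. Set against M06-2X/def2-TZVP, ωB97M-V/def2-TZVP moves the trifluoromethyl member's barrier by -4.0 kcal/mol and the chloro member's by -4.2 kcal/mol; the chloro member's barrier less the trifluoromethyl member's makes a gap of +1.4 kcal/mol before the change and of +1.2 kcal/mol after, a move of 0.2 kcal/mol. Over 135 counted pairs, made of 108 reactions of this class, the sizes of the moves have these medians: 4.1 kcal/mol for a barrier, 0.3 kcal/mol for a gap; for eight of ten gaps the move is 0.5 kcal/mol or less; among the 82 pairs with a called gap at M06-2X/def2-TZVP the order is the same at ωB97M-V/def2-TZVP for 81, the other way round for none and too close to call for 1; this pair is among those counted. As for a further pair of this class, carry the gap over from M06-2X/def2-TZVP to ωB97M-V/def2-TZVP unchanged and allow 0.5 kcal/mol, which covers eight cases of ten; against a gap's 0.3 kcal/mol, a barrier's own median move is 4.1 kcal/mol: twice as much or more; these numbers leave aside how near either level comes to the truth. The gap of this pair moves by 0.2 kcal/mol, which lies within the 0.5 kcal/mol that covers eight cases of ten; the trifluoromethyl member has the lower barrier at M06-2X/def2-TZVP and at ωB97M-V/def2-TZVP alike: the order holds.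

How often such an estimate holds was counted on some computed cases of the class; for further cases it may hold less often.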